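`C1CCCCC1Cn1c(c(cc2CCCCCCc21)C(N[C:8](C)(C)[C:10]([N:6]1[CH2:7][CH2:4][CH:1]([CH2:2][CH2:9]1)[C:3](O)=[O:5])=O)=O)=O`

Start at the edges of the ring. C1 carries a carboxylic acid, with C3 as its carbon and O5 as its carbonyl oxygen. N6 is an amide nitrogen: it bonds to the carbonyl carbon C10, and C10 bonds on to C8, a quaternary carbon bearing a pair of methyl groups and another amide nitrogen. Past that nitrogen comes the rest: a carbonyl, then a pyridone fused to a saturated carbocycle, with a cyclohexylmethyl group on the pyridone nitrogen. Here is all of it: `C1CCCCC1Cn1c(c(cc2CCCCCCc21)C(N[C:8](C)(C)[C:10]([N:6]1[CH2:7][CH2:4][CH:1]([CH2:2][CH2:9]1)[C:3](O)=[O:5])=O)=O)=O`.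

The motion is a piperidine ring moving out of its chair. The atoms that fold are C7-C4-C1-C2-C9-N6, and everything I just listed rides on them. C4 and C2 flank C1 and carry only hydrogens, as do C7 and C9 flanking N6. C3 and C10 are the two anchors to keep an eye on while the ring folds. Behind both energies and geometries stands a neural network potential, OrbMol v2.

The drawing leaves plenty open. Where does C3 stand in the starting chair, and what does that say about which chair this is? What shape does the ring end up in? Does the total pucker change much at the transition state? Does the amide stay in its plane about C10-N6? Does the acid group ride along rigidly, or does it turn? And what does the trip cost in energy?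

Take the shape first. C3 on C1 is axial in the starting chair. A chair with an axial group need not be the lower of the ring's two chairs. The ring begins as a chair and finishes as a twist-boat. The total pucker of the ring reads 0.55 Å at the transition state, against 0.56 Å in the chair and 0.78 Å in the twist-boat. The tilt about C10-N6, counted from flat, is about 15° in the transition state. C1-C3 turns as well on the way.

The potential imitates ωB97M-V in def2-TZVPD. Energies next, along the same path. Counting starts at the starting minimum, with gas-phase electronic energy. Leaving the chair costs a barrier of 11.3 kcal/mol. A single starting conformer stands behind the barrier. The second minimum sits 1.5 kcal/mol above the first. The twist-boat faces a return barrier of 9.8 kcal/mol. Other ways out of this chair, and the other chair, were not computed.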